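`C[C:6](C(N)=O)=[O:2].C[CH2:9][CH2:4][OH:3]`

I read the groups first. C6 carries a methyl group and the amide group, and O2 is doubly bonded to it. O3 carries H3 and sits on C4. C4 is a methylene carbon joined to C9. C9 is a methylene carbon too, and it carries a methyl group. Now I write the step down: `C[C:6](C(N)=O)=[O:2].C[CH2:9][CH2:4][OH:3]>>[O:3]=[CH2:4].C[C:6](C(N)=O)([OH:2])[CH2:9]C`.

I list the changes. C9-C6 forms. H3-O2 forms. C4-C9 breaks. O3-H3 breaks. C4-O3 rises to a double bond. C6-O2 drops to a single bond. So the ethyl fragment on C9 moves from C4 to C6, and H3 moves from O3 to O2. The reacting atoms form a ring of six atoms at the transition state.

Before any number, I turn to the blind forecast. The forecaster judged the carbon-carbon bond to be the hard part. It expected the proton shift to cost little. It reasoned that the amide group next to C6 would make that carbon a stronger acceptor, and it expected a barrier lower than for a simple ketone with a simple alcohol. The forecaster pictured a mobile proton and a stiff carbon-carbon bond. It reasoned that H3 would drift toward O2 first and that C4-C9 would stretch only then. It expected a late transition state with C4-C9 largely broken. It expected a path in two stages, with the proton transfer essentially complete before the alkyl shift.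

I fix my terms now. What follows is electronic energy at B3LYP-D3(BJ)/def2-SVP in the gas phase wherever nothing else is named, with each barrier counted from the complex of the two partners. By bond order is meant the Wiberg bond order in the IAO basis.

I take the four bonds C9-C6, H3-O2, C4-C9 and O3-H3 at the top of the climb. At 49% of the stretch of the path in which the bonds change the electronic energy at B3LYP-D3(BJ)/def2-SVP in the gas phase is 74.2 kcal/mol above the complex of the two partners, with C9-C6 at 2.23 Å (bond order 0.42), H3-O2 at 1.16 Å (0.46), C4-C9 at 2.18 Å (0.42), O3-H3 at 1.21 Å (0.40). Where does the transition state lie? The transition state lies at 49% of the stretch of the path in which the bonds change. The blind forecast that the transition state would be late does not hold: judged by how far the bond changes have come, the transition state is central. At the transition state, H3-O2, C4-C9 and O3-H3 are about equally far along.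

How high is the barrier? The calculation gives a barrier of 74.2 kcal/mol in electronic energy above the complex of the two partners at B3LYP-D3(BJ)/def2-SVP in the gas phase. Beside it stands a barrier of 78.5 kcal/mol in electronic energy above the complex of the two partners at ωB97M-V/def2-TZVP//B3LYP-D3(BJ)/def2-SVP in the gas phase. On the height, the blind forecast of 52.0 kcal/mol for the barrier in electronic energy above the complex of the two partners at B3LYP-D3(BJ)/def2-SVP in the gas phase was 22.2 kcal/mol too low.

I check C4-C9 and O3-H3 next. C4-C9 reaches half of its change at 46% of the stretch of the path in which the bonds change. O3-H3 reaches half of its change at 48% of that stretch. Now the sequence. The blind forecast that O3-H3 would change before C4-C9 along the path stays open: the calculation does not settle it. The forecast that the path would run in two stages does not hold: the path runs in one stage.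

Then I look at C4-C9 and C9-C6. At 75% of the stretch of the path in which the bonds change the electronic energy at B3LYP-D3(BJ)/def2-SVP in the gas phase is 54.0 kcal/mol above the complex of the two partners, with C9-C6 at 1.94 Å (bond order 0.80), H3-O2 at 0.98 Å (0.72), C4-C9 at 2.42 Å (0.08), O3-H3 at 1.51 Å (0.15). The point at 75% of that stretch is not the path's end: its energy stands 42.9 kcal/mol above the minimum at the product end of the path. The computed step carries a reaction energy of 11.1 kcal/mol in electronic energy between the minima at the two ends of the path at B3LYP-D3(BJ)/def2-SVP in the gas phase.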